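In `c1cc2[C@](O)(c3ccccc3)C[N:5](C)Cc2cc1.[CH2:1]([Cl:6])C(NC)=O>>CNC(=O)[CH2:1][N@+:5]1(C)Cc2ccccc2[C@](O)(c2ccccc2)C1.[Cl-:6]`, the bonds at issue are N5-C1, which forms, and C1-Cl6, which breaks. The change drawn is a substitution of halide by a tertiary amine. In the substrate, N5 is a neutral ring nitrogen with three carbon substituents: a methyl group and two ring methylene groups. Its ring has six atoms and is fused to a benzene ring. One of those methylene groups joins N5 to the ring carbon that bears a hydroxyl group and a phenyl group. In the chloroacetamide, C1 is a methylene carbon bonded to Cl6 and to the carbonyl carbon of a methylamide group. In the product, N5 carries four carbon substituents and a formal positive charge, and Cl6 stands apart as chloride. Four questions are open. How long are the two bonds at the transition state? How much has each changed there? Which partner gives up charge? How high is the barrier?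

The computed structures on either side set the scale, with C1-Cl6 at 1.79 Å at the reactant end and N5-C1 at 1.51 Å at the path's end. What does the saddle point look like? Its computed structure has lengths of 2.05 Å for N5-C1 and 2.31 Å for C1-Cl6 at the transition state, and the three reacting atoms make an angle N5-C1-Cl6 of 167° in the transition state. To describe the extent of bonding there: Wiberg bond orders and charges were computed with GFN2-xTB. The same structure has a bond order of 0.35 for N5-C1 at the saddle point beside a bond order of 0.51 for C1-Cl6. As for the flow of electrons, the substrate has given up charge at the saddle point, and the chloroacetamide has taken up charge at the transition state.

That leaves the height of the step. Both geometries and energies are those of the neural network potential OrbMol v2. On the energies, gas-phase electronic energy is meant, measured from the complex of the two partners, unless said otherwise. For this displacement the computation yields a barrier of 30.2 kcal/mol. The path was traced from one initial conformer. The potential aims to copy ωB97M-V in def2-TZVPD.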